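Let us begin where the forecaster began, with nothing on the board except the structures: `Clc1ccccc1[C:2]([CH:5]=[C:1]=[O:6])=[O:4].C[C:7]#[CH:8]>>C[c:7]1[o:4][c:2](-c2ccccc2Cl)[cH:5][c:1](=[O:6])[cH:8]1`. The forecaster thought that the central ketene carbon C1 would be strongly electrophilic. As drawn, from left to right, this step is a [4+2] cycloaddition of an alpha-oxoketene with an alkyne to a 4H-pyran-4-one. Partner A is `[O:6]=[C:1]=[CH:5][C:2](=[O:4])c1ccccc1Cl`, which bears C1, C2, O4, C5 and O6, and partner B is `[CH:8]#[C:7]C`, which bears C7 and C8. Reading the drawing, two bonds must form, O4-C7 and C1-C8. The ring of the product has six atoms. The methyl group stands on C7, and the chlorophenyl group stands on C2.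

The forecaster reasoned that the terminal carbon C8 should attack C1 at the start. It thought the methyl group on C7 would stabilise positive character at that carbon, and that O4 would arrive at C7 late. The forecaster expected a fairly extended C1-C8 at the saddle point, since addition to a ketene carbon should run through one. It expected O4-C7 to be longer still, with the carbon-oxygen bond lagging. The forecaster reasoned that both forming bonds would be long and the ring far from closed, so the transition state should lie early on the path. It expected the strong energy release of forming the product to help that along. The forecaster judged an alkyne to be a sluggish partner, and it judged the methyl group to be a weak donor. It expected a moderate barrier in electronic energy, and it expected the free energy to add an entropic cost for bringing two molecules together. From that the forecaster inferred a figure for the free-energy barrier.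

Now we look at the optimised saddle point, starting on the carbon-carbon side. The optimised structure has C1-C8 at 1.97 Å at the transition state. The forecast of 2.10 Å for C1-C8 is 0.13 Å longer than the calculated value and counts as a hit. On the oxygen side we read O4-C7 at 2.34 Å. The forecast of 2.60 Å for O4-C7 is 0.26 Å longer than the calculated value. For scale we go on to the finished ring, with C1-C8 at 1.47 Å at the product end of the path and O4-C7 at 1.36 Å.

For the bonding we need a second scale: charges are IAO charges and bond orders are Wiberg bond orders in the IAO basis, at B3LYP-D3(BJ)/def2-SVP. The saddle point carries a C1-C8 bond order of 0.40 at the transition state and an O4-C7 bond order of 0.12. Inside partner A we find a C2-C5 bond order of 1.23, an O4-C2 bond order of 1.59 and a C5-C1 bond order of 1.41. The alkyne of partner B shows a C7-C8 bond order of 2.43. Let us put the two forming bonds on a common footing. C1-C8 has made 37% of its change in bond order, and O4-C7 has made 11% of its change in bond order. On average the two forming bonds stand at 24% of their change in bond order. The blind forecast that the transition state would be early holds: this is an early transition state. Along the path the bonds change in one stage.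

Which pair of frontier orbitals stands closest? The gap from the HOMO of partner B to the LUMO of partner A at B3LYP-D3(BJ)/def2-SVP, 5.4 eV, is smaller than the gap from the HOMO of partner A to the LUMO of partner B at B3LYP-D3(BJ)/def2-SVP, 8.4 eV.

Now we turn to energies, and we fix the convention on the board. What follows is free energy (low modes after Grimme, 1 M) at ωB97M-V/def2-TZVP on geometries from B3LYP-D3(BJ)/def2-SVP in the gas phase wherever nothing else is named, with each barrier counted from the separated molecules. What does it cost to bring the two partners into this shape, and what comes back? The 19.2 kcal/mol of electronic energy to distort partner A, the 9.0 kcal/mol of electronic energy to distort partner B and the electronic interaction energy of -15.9 kcal/mol between them add up to the barrier of 12.3 kcal/mol in electronic energy above the separated molecules at B3LYP-D3(BJ)/def2-SVP in the gas phase. Setting the two costs side by side, the electronic distortion energy of partner B at B3LYP-D3(BJ)/def2-SVP in the gas phase, 9.0 kcal/mol, is smaller than that of partner A, 19.2 kcal/mol.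

Two heights remain for us to write down. Across the whole step we have a reaction energy of -42.1 kcal/mol in free energy (low modes after Grimme, 1 M) between the separate, relaxed molecules of the two sides at ωB97M-V/def2-TZVP//B3LYP-D3(BJ)/def2-SVP in the gas phase. For the climb itself the calculation gives a 30.7 kcal/mol barrier in free energy (low modes after Grimme, 1 M) above the separated molecules at ωB97M-V/def2-TZVP//B3LYP-D3(BJ)/def2-SVP in the gas phase. The blind forecast of 28.0 kcal/mol for the barrier in free energy (low modes after Grimme, 1 M) above the separated molecules at ωB97M-V/def2-TZVP//B3LYP-D3(BJ)/def2-SVP in the gas phase lies 2.7 kcal/mol under the calculated value.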